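The bonds to be made and broken are marked by atom labels in `N#C[C:3]#[CH:2].C[BH:5]C>>C[B:5](C)[C:3](C#N)=[CH2:2]`. As drawn, from left to right, this step is a hydroboration of an alkyne by a free monomeric borane, boron and hydrogen adding to one side over four centres. The alkyne `[CH:2]#[C:3]C#N` has three carbons in a row and a nitrogen at the end of the chain: C2 is the terminal alkyne carbon and bears one hydrogen, and C3 is the inner alkyne carbon and bears the cyano group. The borane `C[BH:5]C` has boron, B5, with two methyl groups and the hydrogen H5 on it. B5-H5 breaks, C3-B5 forms and C2-H5 forms. C3-C2, drawn as a triple bond in the alkyne, is drawn as a double bond in the product. In the product `[CH2:2]=[C:3](C#N)[B:5](C)C`, C3 bears boron beside the cyano group, and C2 is a methylene end with two hydrogens. The two barriers are taken from the separated molecules; one level serves throughout, B3LYP-D3(BJ)/def2-SVP, for geometries and harmonic frequencies too; free energies are for ideal gases at 1 atm each, 298.15 K; in this class two molecules meet at the saddle point. The Gibbs free energy of activation is the electronic barrier plus the changes in zero-point energy and thermal enthalpy, plus the entropy term, which is minus the temperature times the change in entropy. In free energy the barrier of this step reads 17.5 kcal/mol, in electronic energy 5.4 kcal/mol: they differ by the correction, +12.1 kcal/mol. Taken alone the entropy term amounts to +11.4 kcal/mol; joining two freely moving molecules into one unit at the saddle point trades translation and rotation for vibration. +13.5 kcal/mol is the median correction over 76 of the class's steps, and +10.9 kcal/mol to +14.5 kcal/mol holds four in five of them; the step told here lies inside that range. For a further step of the class: its electronic barrier plus 13.5 kcal/mol, margin 2.6 kcal/mol: enough in at least four of five counted steps. 5.4 kcal/mol plus 13.5 kcal/mol makes 18.9 kcal/mol; computed: 17.5 kcal/mol; the gap, 1.4 kcal/mol, lies inside the margin.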